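`C[CH:9](CO[N:4]=[O:8])[OH:7]`

Start with the ring of atoms in which the bonds change: at the saddle point the reacting atoms C9, H9, N4, O8, H7 and O7 form a ring of six. Look at the reactant, `C[CH:9](CO[N:4]=[O:8])[OH:7]`. C9 carries a methyl group, the hydrogen H9 and the hydroxyl oxygen O7, which holds H7. C9 is also bonded to a methylene group, the methylene group to an oxygen, and that oxygen to N4. N4 is doubly bonded to O8.

What has to happen to reach `C[C:9](CO[NH:4][OH:8])=[O:7]`? Two hydrogens change owners. The bond C9-H9 breaks and N4-H9 forms. The bond O7-H7 breaks and O8-H7 forms. Along with that, C9-O7 rises to a double bond and N4-O8 drops to a single bond. You end with a ketone at C9 and with a nitrogen that bears a hydrogen and a hydroxyl group.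

Now the questions for today. How high is the barrier for this double hydrogen transfer? And what does the number become when the energy is taken at another level on the optimised structures? You need a convention for that, and here it is: barriers are counted from the minimum at the reactant end of the path; unless something else is named they are given in electronic energy, in the gas phase, at B3LYP-D3(BJ)/def2-SVP.

The saddle point and the minima on both sides were optimised at B3LYP-D3(BJ)/def2-SVP, and there the calculation finds a barrier of 48.9 kcal/mol in electronic energy above the minimum at the reactant end of the path at B3LYP-D3(BJ)/def2-SVP in the gas phase. Every other level is a single point on those structures. Take the same name without its dispersion term, and you obtain a barrier of 50.3 kcal/mol in electronic energy above the minimum at the reactant end of the path at B3LYP/def2-SVP//B3LYP-D3(BJ)/def2-SVP in the gas phase. What comes next? The computed value is a barrier of 57.4 kcal/mol in electronic energy above the minimum at the reactant end of the path at M06-2X/def2-TZVP//B3LYP-D3(BJ)/def2-SVP in the gas phase. The remaining level yields a barrier of 57.4 kcal/mol in electronic energy above the minimum at the reactant end of the path at ωB97M-V/def2-TZVP//B3LYP-D3(BJ)/def2-SVP in the gas phase.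

The reaction energies get a paragraph of their own. At the geometry's own level the step has a reaction energy of 15.4 kcal/mol in electronic energy between the minima at the two ends of the path at B3LYP-D3(BJ)/def2-SVP in the gas phase. The single points give a reaction energy of 16.0 kcal/mol in electronic energy between the minima at the two ends of the path at B3LYP/def2-SVP//B3LYP-D3(BJ)/def2-SVP in the gas phase, then a reaction energy of 13.7 kcal/mol in electronic energy between the minima at the two ends of the path at M06-2X/def2-TZVP//B3LYP-D3(BJ)/def2-SVP in the gas phase. Then there is a reaction energy of 15.3 kcal/mol in electronic energy between the minima at the two ends of the path at ωB97M-V/def2-TZVP//B3LYP-D3(BJ)/def2-SVP in the gas phase.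

How do the barriers stand against the geometry's own level? Keep the same order of levels. Going from B3LYP-D3(BJ)/def2-SVP to B3LYP/def2-SVP//B3LYP-D3(BJ)/def2-SVP, in electronic energy in the gas phase, raises the barrier, counted from the minimum at the reactant end of the path, by 1.4 kcal/mol. Going from B3LYP-D3(BJ)/def2-SVP to M06-2X/def2-TZVP//B3LYP-D3(BJ)/def2-SVP, in electronic energy in the gas phase, raises the barrier, counted from the minimum at the reactant end of the path, by 8.5 kcal/mol. Going from B3LYP-D3(BJ)/def2-SVP to ωB97M-V/def2-TZVP//B3LYP-D3(BJ)/def2-SVP, in electronic energy in the gas phase, raises the barrier, counted from the minimum at the reactant end of the path, by 8.4 kcal/mol.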